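What happens to the bonds of the four-membered ring in `C[C@:6]1(c2ccc([N+](=O)[O-])cc2)[CH2:9][C:2](=O)[O:3]1` as it comes apart into `C=C(C)c1ccc([N+](=O)[O-])cc1` and `O=C=O`, and in what sequence?

C9-C2 breaks and C6-O3 breaks. C9-C6 rises to a double bond, and O3-C2 rises to a double bond. The labelled reactant `C[C@:6]1(c2ccc([N+](=O)[O-])cc2)[CH2:9][C:2](=O)[O:3]1` holds a ring of four atoms. Going round it, C6 is bonded to C9, C9 to C2, C2 to O3 and O3 back to C6, so each bond of the ring is one of the four that change. C6 also carries a methyl group and a phenyl ring with a nitro group opposite the point of attachment. C2 also carries a second oxygen as a carbonyl group, and that oxygen stays on C2. C9 is a methylene carbon. On the product side, C6 and C9 are the two carbons of the alkene, with the methyl group and the substituted phenyl ring both on C6 and the methylene end at C9, while C2 with its two oxygens, O3 among them, is the carbon dioxide. The ring therefore splits across two opposite bonds into a fragment with C6 and C9 and a fragment with C2 and O3.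

Three questions stay open. How high is the barrier for this split? Where on the path does the transition state lie? And do C9-C2 and C6-O3 break together, or one after the other?

Answering them takes bond lengths, bond orders and energies along the path. For the two bonds that break, bond orders are Wiberg bond orders in the IAO basis. For the energies, what follows is electronic energy at B3LYP-D3(BJ)/def2-SVP in the gas phase wherever nothing else is named, with each barrier counted from the minimum at the reactant end of the path. Taken as a whole, the path has a single stage.

The first place to look is the pair of breaking bonds on the climb to the saddle point. 50% into the stretch of the path in which the bonds change, the electronic energy at B3LYP-D3(BJ)/def2-SVP in the gas phase stands at 33.1 kcal/mol above the minimum at the reactant end of the path; C9-C2 is 1.69 Å long (bond order 0.70), C6-O3 is 2.18 Å long (0.24).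

Next comes the saddle point itself, and with it the question of place. The transition state comes at 55% of the stretch of the path in which the bonds change, and judged by how far the bond changes have come, the transition state is central. In the calculation, the climb to this saddle point is a barrier in electronic energy above the minimum at the reactant end of the path at B3LYP-D3(BJ)/def2-SVP in the gas phase that comes to 33.7 kcal/mol. Right beside it stands a barrier in electronic energy above the minimum at the reactant end of the path at ωB97M-V/def2-TZVP//B3LYP-D3(BJ)/def2-SVP in the gas phase that comes to 39.4 kcal/mol.

Beyond the saddle point, the thing to look at is what remains of the two links between the fragment with C6 and C9 and the fragment with C2 and O3. 98% into the stretch of the path in which the bonds change, the electronic energy at B3LYP-D3(BJ)/def2-SVP in the gas phase stands at 7.6 kcal/mol above the minimum at the reactant end of the path; C9-C2 is 2.24 Å long (bond order 0.09), C6-O3 is 2.45 Å long (0.01).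

That leaves the third question, the sequence in which the two bonds go. Each of them has its own place on the stretch. C6-O3 reaches half of its change at 38% of the stretch of the path in which the bonds change, and C9-C2 reaches half of its change at 63% of that stretch. At the saddle point itself, which of the two has come further? At the transition state, C6-O3 is further along than C9-C2. For the sequence asked about at the start, along the path C6-O3 changes before C9-C2.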